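Question: how high is the barrier for loss of methane from `[H]/N=C(\C#N)NCC`, and how does that number move when the level of theory is changed on fixed geometries?

Answer. The labelled reaction is `[H]/N=C(\C#N)[NH:8][CH2:4][CH3:1]>>[H]/N=C(\C#N)[NH+:8]=[CH-:4].[CH4:1]`. The drawn reactant carries an ethyl group on the amine nitrogen N8. C4 is the methylene carbon of that ethyl group: it is bonded to N8, to the methyl carbon C1 and to the hydrogen H4. N8 is bonded on its other side to the carbon that bears both the imine nitrogen and the cyano group; that part of the molecule is drawn the same on both sides of the arrow.

The products tell which bonds change. Methane contains C1 and H4, so C1-H4 forms. In the same step C1-C4 breaks and C4-H4 breaks. What stays is `[H]/N=C(\C#N)[NH+:8]=[CH-:4]`, where C4 holds a formal negative charge, N8 a formal positive charge, and C4-N8 rises to a double bond. The hydrogen moves from C4 to its direct neighbour C1, so at the saddle point the reacting atoms C1, C4 and H4 form a ring of three atoms.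

The saddle point and the minima on both sides were optimised at B3LYP-D3(BJ)/def2-SVP in the gas phase; every other level is a single point on those geometries. Two questions are open. What does each level give for the barrier and for the reaction energy? By how much does each level move the barrier against the level of the geometries?

The convention comes before any energy: unless something else is named, an energy here is an electronic energy at B3LYP-D3(BJ)/def2-SVP in the gas phase, and a barrier is counted from the minimum at the reactant end of the path. For the barrier the calculation gives the following: with the saddle point and the minima on both sides kept as optimised at B3LYP-D3(BJ)/def2-SVP, the barrier in electronic energy above the minimum at the reactant end of the path in the gas phase comes to 85.7 kcal/mol at B3LYP/def2-SVP, 90.4 kcal/mol at M06-2X/def2-TZVP, 89.8 kcal/mol at ωB97M-V/def2-TZVP and 85.8 kcal/mol at B3LYP-D3(BJ)/def2-SVP.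

The reaction energies take the same order of levels. At the level of the geometries the calculation gives a reaction energy of 72.0 kcal/mol in electronic energy between the minima at the two ends of the path at B3LYP-D3(BJ)/def2-SVP in the gas phase. The same functional with its dispersion term left out gives a reaction energy of 71.2 kcal/mol in electronic energy between the minima at the two ends of the path at B3LYP/def2-SVP//B3LYP-D3(BJ)/def2-SVP in the gas phase. The next functional gives a reaction energy of 71.4 kcal/mol in electronic energy between the minima at the two ends of the path at M06-2X/def2-TZVP//B3LYP-D3(BJ)/def2-SVP in the gas phase. The remaining one gives a reaction energy of 69.5 kcal/mol in electronic energy between the minima at the two ends of the path at ωB97M-V/def2-TZVP//B3LYP-D3(BJ)/def2-SVP in the gas phase.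

Now the shifts of the barrier, level by level. According to the calculation, going from B3LYP-D3(BJ)/def2-SVP to B3LYP/def2-SVP//B3LYP-D3(BJ)/def2-SVP, in electronic energy in the gas phase, moves the barrier, counted from the minimum at the reactant end of the path, by 0.1 kcal/mol, which counts as about the same. For the next level, going from B3LYP-D3(BJ)/def2-SVP to M06-2X/def2-TZVP//B3LYP-D3(BJ)/def2-SVP, in electronic energy in the gas phase, raises the barrier, counted from the minimum at the reactant end of the path, by 4.7 kcal/mol. For the remaining level, going from B3LYP-D3(BJ)/def2-SVP to ωB97M-V/def2-TZVP//B3LYP-D3(BJ)/def2-SVP, in electronic energy in the gas phase, raises the barrier, counted from the minimum at the reactant end of the path, by 4.1 kcal/mol.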